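`Cc1ccc2c(c1)[C:1](=[O:7])C[C@@H](c1ccccn1)O2.[IrH+:6]<-1<-2<-3<-45(<-[c]6([c]1(C)[c]4(C)[c]2([c-]63C)C)C)<-[NH:5](CC[O:3]5)C`

A: Next to Ir6 sit a ring of five carbons, each bearing a methyl group, then H6, and finally N5 and O3, which a chain of two carbons joins.

B: Here is the step: `Cc1ccc2c(c1)[C:1](=[O:7])C[C@@H](c1ccccn1)O2.[IrH+:6]<-1<-2<-3<-45(<-[c]6([c]1(C)[c]4(C)[c]2([c-]63C)C)C)<-[NH:5](CC[O:3]5)C>>Cc1ccc2c(c1)[C@@H:1]([OH:7])C[C@@H](c1ccccn1)O2.[Ir+:6]<-1<-2<-3<-45([O:3]CC[N:5]5C)<-[c]5(C)[c]4([c-]3([c]1([c]25C)C)C)C`. An arrow marks a ligand atom that lends electrons to the metal, and neighbouring carbons with arrows are held side-on as one unit. At the start Ir6 holds pentamethylcyclopentadienyl and an amino alkoxide. The whole is neutral, as the charges drawn on the metal and on its ring cancel. The energies and structures were produced by OrbMol v2, which is a neural network potential.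

A: What happens to the ketone, whose C1-O7 carbonyl sits in a six-membered ring fused to a benzene ring, with a pyridyl group on the carbon bonded to the ring oxygen?

B: What happens here is the reduction of a carbonyl group by an iridium hydride and the amine bound beside it. As the drawing has it, C1-H6 and O7-H5 form while Ir6-H6 and N5-H5 break. The two drawn molecules make up a single complex at the start and at the end.

A: The forecaster was given the drawing, the kind of step, the method and a note on the starting form, and no number. The forecaster took the methylated ring and the alkoxide oxygen O3 as pushing electron density onto Ir6, which made H6 fairly hydridic, with the moderately acidic proton H5 held beside it. It pictured the ketone docking first through a hydrogen bond from H5 to O7, and it took that docked complex as the probable reference minimum. Hydride transfer to C1 was expected to run ahead, with H5 moving late, perhaps almost after the saddle point. The forecaster judged the carbonyl only a modest acceptor, conjugated with the arene and fed by the ring oxygen ortho to it, and it reasoned that this, together with the strong iridium-hydrogen bond, pointed to a moderately late saddle point. The pre-organised hydrogen bond and the charge-stabilising proton were thought to keep the barrier low. For the balance, the forecaster counted the lone pair of the amido nitrogen N5 and a hydrogen bond from the new alcohol as roughly repaying the lost conjugation and metal hydride, which left the step slightly uphill.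

B: What does the top of the barrier look like?

A: At the saddle point the hydride lies nearer to carbon than to the metal but still bridges both, and the proton is on the move. Ir6-H6 moves from 1.60 Å in the starting form to 1.89 Å at the top of the barrier. For Ir6-H6 at the transition state the guess came to 1.73 Å, 0.16 Å too short. C1-H6 goes from 1.21 Å at the top of the barrier to 1.10 Å in the final form. The guess for C1-H6 at the saddle point, 1.52 Å, was 0.31 Å too long. In the starting form N5-H5 is 1.02 Å, at the top of the barrier 1.19 Å. O7-H5 is 0.97 Å in the final form. The saddle-point length of O7-H5 is left out, as the method fixes it less well. At the top of the barrier O7-C1 is 1.33 Å; it is 1.22 Å in the starting form and 1.42 Å in the final form. At the top of the barrier the angle Ir6-H6-C1 comes to 153°. Ir6-N5 is 2.15 Å in the starting form, 2.10 Å at the top of the barrier and 1.93 Å in the final form. Ir6-O3 is 2.06 Å in the starting form, 2.01 Å at the top of the barrier and 1.99 Å in the final form.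

B: And what about the energies?

A: OrbMol v2 was fitted to ωB97M-V/def2-TZVPD, and a small network taught at this level on like steps corrected the electronic energies. Zero-point energy is not part of the electronic energies, and a hydrogen moves in this step. The scale is gas-phase electronic energy, from the starting form. The step has to cross a barrier of 19.1 kcal/mol. One arrangement and conformer of the partners was followed, and a lower one is not ruled out. The step ends 4.2 kcal/mol above its start. For the barrier the guess stood at 10.0 kcal/mol, 9.1 kcal/mol too low. On the end minus the start the forecaster said 2.0 kcal/mol, which is 2.2 kcal/mol too low. Only this one step of the cycle was computed.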